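Look at `C1CCN(/[CH:6]=[CH:4]\[O:5][CH2:9][CH:7]=[CH2:1])C1` with me. The forecaster thought at once of a shift in which six atoms trade their bonds around a ring. Read the drawing yourself. O5 is joined to C4 on one side and to the methylene carbon C9 on the other. C4 is double-bonded to C6, and C6 carries the nitrogen of a five-membered saturated ring. Beyond C9 come C7 and the terminal carbon C1. In the product `C1CCN([C@@H:6]([CH2:1][CH:7]=[CH2:9])[CH:4]=[O:5])C1` you find C6-C1 as a new bond, while O5-C9 is lost. C4-O5 rises to a double bond, and so the product carries an aldehyde group. C9-C7 rises to a double bond as well. C6-C4 drops to a single bond, and C7-C1 drops to a single bond.

What did the forecaster make of the nitrogen on C6? The forecaster reasoned that its lone pair would push electron density into the double bond next to it. It reasoned that the breaking of the carbon-oxygen bond should therefore run ahead of the making of the carbon-carbon bond. The forming bond was expected to be long at the saddle point, and the breaking bond was expected to be stretched but still there. The forecaster argued that the same push should bring the barrier below that of the parent ether without the amine. It reasoned further that the strong carbonyl group of the product should make the reaction release a good deal of energy. From that release, and from the lag in bond making, the forecaster concluded that the transition state should come early on the path.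

Now to the calculation. The six reacting atoms meet in a ring of six in the chair shape, and the optimised saddle point has a single imaginary frequency of 298i cm-1. How long is the new bond there? The geometry shows C6-C1 at 2.62 Å at the transition state, on its way to C6-C1 at 1.57 Å at the product end of the path. The blind forecast of 2.30 Å for C6-C1 at the transition state was 0.32 Å too short. And the bond that goes? It starts with O5-C9 at 1.42 Å at the reactant end of the path, and the saddle point has O5-C9 at 2.04 Å at the transition state. On this second length, the forecast of 1.92 Å for O5-C9 was 0.12 Å too short, which counts as a hit.

How high is the climb? A word on conventions before the number: what follows is electronic energy at ωB97M-V/def2-TZVP on geometries from B3LYP-D3(BJ)/def2-SVP in the gas phase wherever nothing else is named, with each barrier counted from the reactant at its lowest located minimum. The rearrangement comes out with a barrier of 28.7 kcal/mol in electronic energy above the reactant at its lowest located minimum at ωB97M-V/def2-TZVP//B3LYP-D3(BJ)/def2-SVP in the gas phase. As for the height, the blind forecast of 22.0 kcal/mol for the barrier in electronic energy above the reactant at its lowest located minimum at ωB97M-V/def2-TZVP//B3LYP-D3(BJ)/def2-SVP in the gas phase was 6.7 kcal/mol too low. Across the whole step the calculation finds a -17.2 kcal/mol reaction energy in electronic energy between the separate, relaxed molecules of the two sides at ωB97M-V/def2-TZVP//B3LYP-D3(BJ)/def2-SVP in the gas phase.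

Where on the path does the saddle point stand? You need a measure for that: by bond order is meant the Wiberg bond order in the IAO basis, by charge the IAO charge, at B3LYP-D3(BJ)/def2-SVP. For the new bond, C6-C1 has covered 19% of the way to its product bond order at the transition state. For the old one, O5-C9 has covered 61% of the way to its product bond order. On average the two forming and breaking bonds stand at 40% of their change in bond order. That leaves the question of position, and here the blind forecast that the transition state would be early does not hold: the transition state is central.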